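Bonds to make and break in `CC[C:2](C)=[N+:1]=[N-:5].OC[C:3]#[CH:9]>>CC[C@:2]1(C)[N:1]=[N:5][C:3](CO)=[CH:9]1`: C2-C9 and N5-C3 are the new ones, and no bond on the drawing breaks outright. As drawn, from left to right, this step is a 1,3-dipolar cycloaddition of a diazo compound to an alkyne. Left side, two molecules. `CC[C:2](C)=[N+:1]=[N-:5]` is the diazo compound, a chain of C2, N1 and N5, with a formal plus charge on N1 and a formal minus charge on N5. C2, the carbon end of that chain, carries a methyl and an ethyl group. `[CH:9]#[C:3]CO` is the alkyne, a terminal one: C3 and C9 share the triple bond, C3 bears a hydroxymethyl group and C9 bears one hydrogen. Right side, one molecule: `CC[C@@:2]1(C)[CH:9]=[C:3](CO)[N:5]=[N:1]1`, a five-membered ring of C2, N1, N5, C3 and C9, drawn with no formal charges. C2-N1 drops to a single bond. C9-C3 drops to a double bond. Note the orientation as drawn: the terminal nitrogen N5 is bonded to the hydroxymethyl-bearing C3, and C2 is bonded to the hydrogen-bearing C9. In the product C2 has four different neighbours, which makes it a stereocentre, and the drawing shows one configuration. The geometries, the harmonic frequencies and the energies all come from one level, B3LYP-D3(BJ)/def2-SVP in the gas phase; both reaction energies are taken between the separate, relaxed molecules of the two sides, the reactant side's energy being taken off the product side's; the class is one in which two molecules become one. The electronic reaction energy of this step, -59.4 kcal/mol, becomes -54.3 kcal/mol with zero-point energy: the correction amounts to +5.1 kcal/mol. The correction is a change in zero-point energy, the energy that every vibration keeps even at absolute zero: one molecule made from two has more vibrations than the two had together. Over 22,029 computed steps of every class in which two molecules become one (up to 28 non-hydrogen atoms), +4.5 kcal/mol is the median correction, and from +3.4 kcal/mol to +5.6 kcal/mol lie four in five; a step of an unknown class can go by this: add 4.5 kcal/mol to its electronic reaction energy, give or take 1.1 kcal/mol. That margin comes from the classes counted, most of them cycloadditions, and holds less often outside them. For the 479 steps counted in this class alone the correction has a median of +4.5 kcal/mol and spans +3.7 kcal/mol to +5.4 kcal/mol in four cases of five; this step's own correction lies inside that range. For a further step of the class: add 4.5 kcal/mol to its electronic reaction energy to obtain the one with zero-point energy; margin 0.9 kcal/mol, as far as that range reaches from the median; the two margins come from how far the corrections scatter; the error of the level itself is in neither. Here the rule by the count of molecules yields -54.9 kcal/mol and the calculation -54.3 kcal/mol: a gap of 0.6 kcal/mol, inside that rule's margin of 1.1 kcal/mol. The class's rule on this step: -59.4 kcal/mol plus 4.5 kcal/mol gives -54.9 kcal/mol, 0.6 kcal/mol from the computed -54.3 kcal/mol, inside the class's margin of 0.9 kcal/mol; of the two rules neither lands nearer.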